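`[H]/N=[C:1](/N)[N+:9](O)(C=C)[O-:5]`

Three atoms make up the ring in which everything happens here: C1, N9 and O5. In the starting material `[H]/N=[C:1](/N)[N+:9](O)(C=C)[O-:5]` the amidine carbon C1 is attached to N9, a nitrogen drawn with a positive charge that also carries a hydroxyl group, a vinyl group and the negatively charged oxygen O5. In the product `[H]/N=[C:1](/N)[O:5][N:9](O)C=C` the same carbon is attached to O5, and O5 is the link from C1 to N9. Neither atom is drawn with a charge there. Written as one line, the change is `[H]/N=[C:1](/N)[N+:9](O)(C=C)[O-:5]>>[H]/N=[C:1](/N)[O:5][N:9](O)C=C`.

Reading the two drawings against each other, the bookkeeping is short. C1-O5 forms. N9-C1 breaks. The amidine group moves from nitrogen to the neighbouring oxygen, and the hydroxyl and vinyl groups stay on N9 throughout. The link from N9 to O5 is drawn single on both sides, and I leave it there.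

For somebody who wants to picture this shift, the open questions are practical ones. How high is the climb? Where on the way from starting material to product does the top lie? What do the two changing bonds look like at that top, and what do they look like once the energy has come back toward the starting value?

Two conventions are needed to read what comes next. On the energies: unless something else is named, an energy here is an electronic energy at B3LYP-D3(BJ)/def2-SVP in the gas phase, and a barrier is counted from the minimum at the reactant end of the path. On the bonds: the bond orders are of Wiberg's kind, in the IAO basis.

Now walk along the path from the reactant end. On the position of the top, the transition state comes at 26% of the stretch of the path in which the bonds change. The thing to look at in the molecule there is the triangle itself, with C1 held by both of its partners. In the computed path, 26% into the stretch of the path in which the bonds change, the electronic energy at B3LYP-D3(BJ)/def2-SVP in the gas phase stands at 27.1 kcal/mol above the minimum at the reactant end of the path; C1-O5 is 1.71 Å long (bond order 0.45), N9-C1 is 1.62 Å long (0.59).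

With both bonds to C1 partly there, which of them has come further at this point? By the bond orders, C1-O5 is further along than N9-C1 at the transition state. As for the way the changes are spread over the path, along the path the bonds change in one stage.

Past the top, keep watching the same two distances and ask whether C1 still has any hold on the nitrogen it started from. Further along, 76% into the stretch of the path in which the bonds change, the electronic energy at B3LYP-D3(BJ)/def2-SVP in the gas phase stands at 4.2 kcal/mol above the minimum at the reactant end of the path; C1-O5 is 1.42 Å long (bond order 0.89), N9-C1 is 2.00 Å long (0.07).

That leaves the height of the climb, the number that matters to anybody who thinks about whether such a shift is within reach. The path's own top corresponds to a barrier in electronic energy above the minimum at the reactant end of the path at B3LYP-D3(BJ)/def2-SVP in the gas phase that comes to 27.1 kcal/mol. A single-point check on the same geometries yields a barrier in electronic energy above the minimum at the reactant end of the path at ωB97M-V/def2-TZVP//B3LYP-D3(BJ)/def2-SVP in the gas phase that comes to 26.5 kcal/mol.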